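`C[C:5](C)=[N:8]/[CH:3]=[C:1](\C)N`

Which groups sit at the reacting atoms? Two methyl groups stand on C5, a methyl group and an amino group on C1, and one hydrogen on C3, while N8 bears none; the reaction as drawn is `C[C:5](C)=[N:8]/[CH:3]=[C:1](\C)N>>C[C:5]1(C)[N:8]=[CH:3][C:1]1(C)N`.

The class of this step gathers steps that start from one molecule, drawn from a public data set and recomputed at one level, in each of which, as here, a carbon-carbon bond forms, a carbon-nitrogen single bond becomes a double bond, a carbon-carbon double bond becomes a single bond and a carbon-nitrogen double bond becomes a single bond. In the steps of one class the same bonds change and the same ones share an atom; the members have at most 10 non-hydrogen atoms.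

What is the reactant, `C[C:5](C)=[N:8]/[CH:3]=[C:1](\C)N`? It is an open chain of four reacting atoms, C5, N8, C3 and C1, in that order. Double bonds stand at both ends of the chain, C5-N8 and C1-C3, and the single bond N8-C3 links them. Neither end carbon, C5 or C1, bears a hydrogen.

Which bonds change? C1-C5 forms and joins the two ends of the chain. C1-C3 drops to a single bond. C3-N8 rises to a double bond. C5-N8 drops to a single bond.

What is new in the product, `C[C:1]1(N)[CH:3]=[N:8][C:5]1(C)C`? It holds a four-membered ring, closed by the new bond. C1 now bears its methyl and amino groups beside two ring neighbours, C5 bears its two methyl groups beside two ring neighbours, and C3 bears its hydrogen. N8 bears nothing outside the ring.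

The two barriers are taken from the minimum at the reactant end of the path; one level serves throughout, B3LYP-D3(BJ)/def2-SVP in the gas phase, for geometries and harmonic frequencies too; in this class one molecule passes through the saddle point. No vibration is ever at rest; what all of them keep at absolute zero is the zero-point energy, and its change enters the barrier. This step has an electronic barrier of 40.0 kcal/mol; with zero-point energy it stands at 38.8 kcal/mol: a correction of -1.2 kcal/mol. 190 steps counted for the class: a median correction of -0.9 kcal/mol, four in five between -1.7 kcal/mol and -0.4 kcal/mol; this step's correction lies inside that range. To estimate a further step of this class, take 0.9 kcal/mol off its electronic barrier and expect to be within 0.8 kcal/mol, as for at least four in five counted steps. Here: 40.0 kcal/mol less 0.9 kcal/mol leaves 39.1 kcal/mol, against 38.8 kcal/mol computed: 0.3 kcal/mol apart, inside the margin.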